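Bonds first. I read them off the reaction as drawn: `FC(F)(F)/C=[C:8](/[NH+:9]1CCCC1)[O-:7].[OH2:1]>>FC(F)(F)/C=[C:8](/[N:9]1CCCC1)[OH:7].[OH2:1]`. H9-O1 forms. O7-H1 forms. H9-N9 breaks. O1-H1 breaks. Now I track the hydrogens. H9 sits on N9, and N9 carries the formal plus charge. O7 carries the formal minus charge. C8 holds both O7 and N9, and a double bond joins C8 to the carbon with the trifluoromethyl group. The saturated ring in the drawing has five atoms. The second species is one water molecule, with H1 on O1. H1 goes from O1 to O7, and H9 goes from N9 to O1. The product side again shows one water molecule, now with H9 in place of H1. Both formal charges are gone there: N9 is neutral and O7 holds the former H1.

The step drawn here, read from left to right, is a proton transfer step of an addition of a nitrogen nucleophile to a heterocumulene (the proton moves in the zwitterion over one relay molecule).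

So I have one saddle point and several numbers that can each be called its barrier. From where is the energy counted? Which level gives it? What does the medium do to it? I settle the terms before any number. Energies are given in electronic energy at ωB97M-V/def2-TZVP//B3LYP-D3(BJ)/ma-def2-SVP (with p functions on hydrogen) in a conductor-like polarizable continuum model of water and a barrier is counted from the separated molecules, unless something else is named; the geometries were optimised in that medium too. The saddle point carries a barrier of 9.3 kcal/mol at ωB97M-V/def2-TZVP//B3LYP-D3(BJ)/ma-def2-SVP (with p functions on hydrogen) in a conductor-like polarizable continuum model of water, in electronic energy, above the separated molecules.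

Now I move the zero. The two partners also meet as a complex at the reactant end of the path, and that minimum is a starting point of its own. The count from there comes to a barrier of 13.6 kcal/mol at ωB97M-V/def2-TZVP//B3LYP-D3(BJ)/ma-def2-SVP (with p functions on hydrogen) in a conductor-like polarizable continuum model of water, in electronic energy, above the complex of the two partners.

The level of the geometry has the same two zeros. Counted from the complex of the two partners the barrier in electronic energy at B3LYP-D3(BJ)/ma-def2-SVP (with p functions on hydrogen) in a conductor-like polarizable continuum model of water is 5.2 kcal/mol higher than counted from the separated molecules. The depth of the complex is no sharp number here: in a double-zeta basis close partners borrow each other's basis functions, and that lowers both the complex and the transition state by a few kcal/mol against the separated molecules.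

Next I hold the structures still and change only the method. Keeping the structures of the saddle point and of the minima on both sides as B3LYP-D3(BJ)/ma-def2-SVP (with p functions on hydrogen) gave them, the barrier in electronic energy above the separated molecules in a conductor-like polarizable continuum model of water is 7.4 kcal/mol at B3LYP-D3(BJ)/ma-def2-SVP (with p functions on hydrogen), 8.6 kcal/mol at B3LYP-D3(BJ)/def2-TZVP, 8.5 kcal/mol at M06-2X/def2-TZVP and 9.3 kcal/mol at ωB97M-V/def2-TZVP.

Last comes the medium, and I take three of them in turn. The barrier, counted from the separated molecules, rises by 12.5 kcal/mol on the way from the gas phase into a conductor-like polarizable continuum model of dichloromethane, at B3LYP-D3(BJ)/ma-def2-SVP (with p functions on hydrogen), both on the geometries optimised in a conductor-like polarizable continuum model of water, in electronic energy. With the second medium, the barrier, counted from the separated molecules, rises by 13.9 kcal/mol on the way from the gas phase into a conductor-like polarizable continuum model of acetonitrile, at B3LYP-D3(BJ)/ma-def2-SVP (with p functions on hydrogen), both on the geometries optimised in a conductor-like polarizable continuum model of water, in electronic energy. With the third, the barrier, counted from the separated molecules, rises by 14.2 kcal/mol on the way from the gas phase into a conductor-like polarizable continuum model of water, at B3LYP-D3(BJ)/ma-def2-SVP (with p functions on hydrogen), both on the geometries optimised in a conductor-like polarizable continuum model of water, in electronic energy.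

What remains is where the step leads. The step shows a -3.9 kcal/mol reaction energy at B3LYP-D3(BJ)/ma-def2-SVP (with p functions on hydrogen) in a conductor-like polarizable continuum model of water, in electronic energy, between the minima at the two ends of the path. The step has a -4.9 kcal/mol reaction energy at ωB97M-V/def2-TZVP//B3LYP-D3(BJ)/ma-def2-SVP (with p functions on hydrogen) in a conductor-like polarizable continuum model of water, in electronic energy, between the minima at the two ends of the path.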